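`[CH:7]#[N+:4][CH2-:6].FC(F)(F)[C:3]1=[CH:9]CCC1`

I have to make C7-C3 and C6-C9 in this reaction: `[CH:7]#[N+:4][CH2-:6].FC(F)(F)[C:3]1=[CH:9]CCC1>>FC(F)(F)[C@@:3]12CCC[C@@H:9]1[CH2:6][N:4]=[CH:7]2`. Two bonds form and none breaks. As drawn, from left to right, this step is a 1,3-dipolar cycloaddition of a nitrile ylide to an alkene.

I take the left partner first. `[CH:7]#[N+:4][CH2-:6]` is a chain of three heavy atoms, C7, N4 and C6. N4 bears the formal plus charge and C6 the formal minus charge. C7 carries one hydrogen and C6 carries two. So the two ends of the chain are C7 and C6. Those are the atoms that get new partners.

Now the other one. `FC(F)(F)C1=CCCC1` is a five-membered ring with one double bond. In the labelled drawing, `FC(F)(F)[C:3]1=[CH:9]CCC1`, that double bond is C3-C9. C3 bears the trifluoromethyl group and C9 bears one hydrogen. C3-C9 drops to a single bond, and in the nitrile ylide N4-C7 drops from a triple to a double bond.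

Now the right side. `FC(F)(F)[C@:3]12[CH:7]=[N:4][CH2:6][C@H:9]1CCC2` has two five-membered rings that share one bond. I check the atoms: C3, C7, N4, C6 and C9 make up the new ring. C3 and C9 are the shared pair, and the trifluoromethyl group stays on C3.

The drawing ends here, and I need numbers. Unless the sentence names something else, read every energy as electronic energy at B3LYP-D3(BJ)/def2-SVP in the gas phase and every barrier as measured from the complex of the two partners. The bond orders are of Wiberg's kind, in the IAO basis and the charges are IAO charges.

I fix on two pairs of atoms: C7 with C3, and C6 with C9. 1% into the stretch of the path in which the bonds change, the electronic energy at B3LYP-D3(BJ)/def2-SVP in the gas phase stands at 4.7 kcal/mol above the complex of the two partners; C7-C3 is 2.78 Å long (bond order 0.05), C6-C9 is 2.84 Å long (0.05).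

Where does the transition state lie? The transition state comes at 32% of the stretch of the path in which the bonds change. I note its height. I write down a barrier that comes to 8.4 kcal/mol above the complex of the two partners, in electronic energy at B3LYP-D3(BJ)/def2-SVP in the gas phase. Beside that I put a barrier that comes to 9.8 kcal/mol above the complex of the two partners, in electronic energy at ωB97M-V/def2-TZVP//B3LYP-D3(BJ)/def2-SVP in the gas phase.

How far have the two forming bonds come at that point? The two forming bonds have made 22% of their change in bond order at the transition state, on average: by that measure (under 40% early, over 60% late) it is early; where it lies on the way, in per cent of the stretch, is another measure.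

How do C6-C9 and C7-C3 stand against each other at the transition state? C6-C9 and C7-C3 are about equally far along at the transition state.

Do C6-C9 and C7-C3 change one after the other or together? Along the path C6-C9 and C7-C3 change together. I want this per bond. C6-C9 has made half of its change by 51% of the stretch of the path in which the bonds change, and C7-C3 has made half of its change by 55% of that stretch. The path has a single stage.

I turn to C7-C3 and C6-C9 once more. 98% into the stretch of the path in which the bonds change, the electronic energy at B3LYP-D3(BJ)/def2-SVP in the gas phase stands at 52.3 kcal/mol below the complex of the two partners; C7-C3 is 1.70 Å long (bond order 0.89), C6-C9 is 1.70 Å long (0.94). The point at 98% of that stretch is not the path's end: its energy stands 14.0 kcal/mol above the minimum at the product end of the path. The whole step carries a -66.3 kcal/mol reaction energy between the minima at the two ends of the path, in electronic energy at B3LYP-D3(BJ)/def2-SVP in the gas phase. B3LYP-D3(BJ)/def2-SVP puts this step's reaction energy too high: on the same geometries ωB97M-V/def2-TZVP gives -74.0 kcal/mol.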